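The reactant `C[c:1]1o[o:7][c:4](=[O:2])[c:5]1O` is a five-membered ring that holds two neighbouring oxygen atoms. C1 carries a methyl group and is bonded to the unlabelled ring oxygen. That oxygen is bonded to O7, and O7 is bonded to C4. C4 carries the exocyclic oxygen O2, and C5, which bears a hydroxyl group, links C4 and C1.

What must happen to reach `C[C:1]1([C:5](O)=[C:4]=[O:2])O[O:7]1`? C4-O7 breaks and C1-O7 forms. O7 keeps its bond to the other oxygen, so a three-membered ring of C1 and the two oxygen atoms closes. C4 ends as the middle atom of a chain that runs from C5 to O2. The reacting atoms C1, C5, C4 and O7 make up a ring of four atoms at the transition state.

Which of the two bonds would one expect to move first? The forecaster mistakenly reasoned that the bond from the carbonyl carbon to a peroxide oxygen should be weak and cheap to stretch, though that bond is ester-like and the weak one in this ring is the O-O bond. It thought that closing the small ring would be the costly part, since C1 would have to turn from a planar centre into a tetrahedral one. The forecaster concluded that the breaking should be largely done before the new bond counts for much. It expected a saddle point late on the path, near the closing of the small ring. The forecaster pictured two stages through one transition state, a stage of breaking that would be followed by ring closure. The barrier was expected to reflect the cost of the product.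

Two conventions are needed for what comes next. On the energies, what follows is electronic energy at B3LYP-D3(BJ)/def2-SVP in the gas phase wherever nothing else is named, with each barrier counted from the minimum at the reactant end of the path. On the bonds, the charges are IAO charges and the bond orders are of Wiberg's kind, in the IAO basis.

Where do O7 and its two carbon partners stand near the reactant end? The calculation finds that at 25% of the stretch of the path in which the bonds change the electronic energy at B3LYP-D3(BJ)/def2-SVP in the gas phase is 47.7 kcal/mol above the minimum at the reactant end of the path, with C1-O7 at 2.11 Å (bond order 0.03), C4-O7 at 1.79 Å (0.62).

The next thing to look at is the top of the path, and its position comes with a verdict: the blind forecast that the transition state would be late does not hold: judged by how far the bond changes have come, the transition state is central. The summit itself is a 75.6 kcal/mol barrier in electronic energy above the minimum at the reactant end of the path at B3LYP-D3(BJ)/def2-SVP in the gas phase. A single-point energy on the same geometry yields a 75.5 kcal/mol barrier in electronic energy above the minimum at the reactant end of the path at ωB97M-V/def2-TZVP//B3LYP-D3(BJ)/def2-SVP in the gas phase. Against this height, the blind forecast of 33.0 kcal/mol for the barrier in electronic energy above the minimum at the reactant end of the path at B3LYP-D3(BJ)/def2-SVP in the gas phase was 42.6 kcal/mol too low.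

What do the two distances from O7 look like beyond the summit? On the product side, at 76% of the stretch of the path in which the bonds change the electronic energy at B3LYP-D3(BJ)/def2-SVP in the gas phase is 71.6 kcal/mol above the minimum at the reactant end of the path, with C1-O7 at 1.66 Å (bond order 0.65), C4-O7 at 2.19 Å (0.18).

Do the two bonds change one after the other? As to the sequence, the blind forecast that C4-O7 would change before C1-O7 along the path holds: along the path C1-O7 lags behind C4-O7.

How many stages does the path have? The forecast that the path would run in two stages does not hold: the path runs in one stage.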